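The forecaster had this reaction as drawn, with the changing bonds marked, and it had no number from the calculation: `COc1cc([S@+](C)[O-])ccc1[C@@H]1N=C2N=CC=C[C@H]2[N@@H+:7]1[C@@:8](Oc1ccccc1)(OC(C)(C)C)[O-:5].[c:11]1(=[O:4])[nH:2]cccc1>>COc1cc([S@+](C)[O-])ccc1[C@@H]1N=C2N=CC=C[C@H]2[N:7]1[C@@:8](Oc1ccccc1)(OC(C)(C)C)[OH:5].[OH:4][c:11]1cccc[n:2]1`. Read it like any scheme on the page. The left side shows the substrate and the pyridone. In the substrate, N7 carries H7 and a formal positive charge. C8 is bonded to N7, to O5, to a phenoxy oxygen and to a tert-butoxy oxygen, and O5 carries a formal negative charge. The pyridone is a six-membered ring in which N2 carries H2 and C11 carries O4 as a carbonyl oxygen. On the right side, O5 carries the former H2 and O4 carries the former H7. So O5-H2 and H7-O4 form, while N7-H7 and N2-H2 break. In the products, N7 and O5 carry no formal charge. The drawing leaves open how high the barrier is and how long these four bonds are at the saddle point.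

The change drawn is a proton relay via 2-pyridone which converts a zwitterionic tetrahedral adduct into the neutral form.

The forecaster reasoned that the separated charges on N7 and O5 were very costly in the gas phase, since nothing would screen them. It concluded that the reactant would be a shallow, high-energy minimum. The forecaster judged the barrier from that minimum. For the lengths, the forecaster reasoned that O5 was by far the strongest base present. It assumed that O5 would be tightly tied to H2 in the reactant. It expected N2-H2 to be stretched well beyond normal at the transition state. The forecaster thought that O4 would grow much more basic as H2 left, so H7 should move in the same step. It expected H7 to stay closer to N7 than to O4, with O4 at the distance of a strong contact.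

Now to what the calculation holds. The source of structures and energies is the neural network potential OrbMol v2. Gas-phase electronic energy is meant, measured from the minimum on the reactant side; in that minimum the molecules form one complex.

The calculation puts the step at a reaction energy of -1.8 kcal/mol from start to end of the path, where the products lie together as one complex. The saddle point of this step carries a barrier of 6.2 kcal/mol. The blind guess of 3.0 kcal/mol for the barrier lay 3.2 kcal/mol too low. The barrier starts from a single arrangement and conformer of the partners, and a lower one may exist.

Next come the bonds at the saddle point. The Wiberg bond orders were taken from GFN2-xTB. Around H2 the optimised structure shows O5-H2 with a bond order of 0.53 in the transition state and N2-H2 with a bond order of 0.34. Around H7 there are N7-H7 with a bond order of 0.65 and H7-O4 with a bond order of 0.24. The carbon-oxygen bonds at O5 and O4 come in with C8-O5 with a bond order of 1.11 and O4-C11 with a bond order of 1.36.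

Lengths are the remaining question. The two bonds that break stand at N7-H7 measuring 1.05 Å in the path's first minimum and N2-H2 measuring 1.04 Å at the path's start. The two bonds that form stand at O5-H2 measuring 1.00 Å at the path's product end and H7-O4 measuring 0.99 Å at the product end of the path. At the centre of the relay, H2 lies between O5 and N2, with an O5-H2 separation of 1.14 Å in the transition state and N2-H2 measuring 1.37 Å in the transition state. The guess of 1.22 Å for N2-H2 lay 0.15 Å too short. On the other side of the ring, H7 lies between N7 and O4, with N7-H7 of length 1.13 Å at the transition state and H7-O4 measuring 1.41 Å at the transition state. The forecast of 1.40 Å for H7-O4 proved 0.01 Å too short. The potential was built to copy ωB97M-V in def2-TZVPD. One shift fitted to DFT on steps of this kind lowered the energy of the saddle point by three tenths of a kcal/mol. Zero-point energy is left out of the electronic energies, while a hydrogen moves in this step.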